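`Brc1ccc([C:8]([CH:1]=[C:3]=[O:5])=[O:4])cc1.C1C[C:10](=[O:7])C1`

C3 sits in a ketene, with cumulated double bonds to O5 and C1. C1 is attached to C8, and C8 bears O4 and a para-bromophenyl ring. C10 is the carbonyl carbon of cyclobutanone, and O7 is its oxygen. I write the step down: `Brc1ccc([C:8]([CH:1]=[C:3]=[O:5])=[O:4])cc1.C1C[C:10](=[O:7])C1>>Brc1ccc([C:8]2=[CH:1][C:3](=[O:5])[O:7][C:10]3(CCC3)[O:4]2)cc1`. As drawn, from left to right, this step is a [4+2] cycloaddition of an alpha-oxoketene with a carbonyl compound to a 1,3-dioxin-4-one.

Two bonds form: O4-C10 and C3-O7. C8-C1 rises to a double bond. C1-C3 drops to a single bond, O4-C8 drops to a single bond, and C10-O7 drops to a single bond. The product carries a new six-membered ring.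

What would one expect from this? The forecaster pictured the acyl ketene as preorganized for the ring closure. The forecaster reasoned that the ring carbon of cyclobutanone should prefer to leave the trigonal state. It reasoned that this should lower the barrier. For the energy of the whole step, the forecaster reasoned that a cumulene and a ketone double bond would be traded for an ester carbonyl, an enol ether and an acetal. It expected that trade to run clearly downhill. It thought the four-membered ring would add driving force.

Now I need a number. I fix one convention: energies are given in electronic energy at ωB97M-V/def2-TZVP//B3LYP-D3(BJ)/def2-SVP in the gas phase, unless something else is named, and a barrier is counted from the separated molecules. How high is the saddle point? The calculation gives a barrier of 2.3 kcal/mol in electronic energy above the separated molecules at ωB97M-V/def2-TZVP//B3LYP-D3(BJ)/def2-SVP in the gas phase. The blind forecast of 13.0 kcal/mol for the barrier in electronic energy above the separated molecules at ωB97M-V/def2-TZVP//B3LYP-D3(BJ)/def2-SVP in the gas phase came out 10.7 kcal/mol too high.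

I go on to the other kinds of energy, one at a time. Next comes a barrier of 4.4 kcal/mol in electronic energy with zero-point energy above the separated molecules at ωB97M-V/def2-TZVP//B3LYP-D3(BJ)/def2-SVP in the gas phase. For the following kind I take a barrier of 3.5 kcal/mol in enthalpy above the separated molecules at ωB97M-V/def2-TZVP//B3LYP-D3(BJ)/def2-SVP in the gas phase. Then I reach a barrier of 18.4 kcal/mol in free energy (harmonic, 1 atm) above the separated molecules at ωB97M-V/def2-TZVP//B3LYP-D3(BJ)/def2-SVP in the gas phase. Changing the treatment of the low modes, I get a barrier of 18.3 kcal/mol in free energy (low modes after Grimme, 1 atm) above the separated molecules at ωB97M-V/def2-TZVP//B3LYP-D3(BJ)/def2-SVP in the gas phase.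

A free energy for dissolved molecules is referred to a standard state of fixed concentration in place of fixed pressure. On that footing I note a barrier of 16.5 kcal/mol in free energy (harmonic, 1 M) above the separated molecules at ωB97M-V/def2-TZVP//B3LYP-D3(BJ)/def2-SVP in the gas phase. I also note a barrier of 16.4 kcal/mol in free energy (low modes after Grimme, 1 M) above the separated molecules at ωB97M-V/def2-TZVP//B3LYP-D3(BJ)/def2-SVP in the gas phase.

Now the starting point of the count. Here I find a barrier of 9.7 kcal/mol in electronic energy above the complex of the two partners at ωB97M-V/def2-TZVP//B3LYP-D3(BJ)/def2-SVP in the gas phase. The same zero carries a barrier of 13.0 kcal/mol in free energy (low modes after Grimme, 1 atm) above the complex of the two partners at ωB97M-V/def2-TZVP//B3LYP-D3(BJ)/def2-SVP in the gas phase.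

Where does the step lead? The step ends at a reaction energy of -29.4 kcal/mol in electronic energy between the separate, relaxed molecules of the two sides at ωB97M-V/def2-TZVP//B3LYP-D3(BJ)/def2-SVP in the gas phase. The blind forecast of -25.0 kcal/mol for the reaction energy in electronic energy between the separate, relaxed molecules of the two sides at ωB97M-V/def2-TZVP//B3LYP-D3(BJ)/def2-SVP in the gas phase came out 4.4 kcal/mol too high. The path runs to a reaction energy of -22.0 kcal/mol in electronic energy between the minima at the two ends of the path at ωB97M-V/def2-TZVP//B3LYP-D3(BJ)/def2-SVP in the gas phase. I also find a reaction energy of -21.4 kcal/mol in electronic energy between the minima at the two ends of the path at B3LYP-D3(BJ)/def2-SVP in the gas phase.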